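The bonds to make in `CC[C:2]#[N+:6][N-:4]C.c1coc([C:3]#[CH:7])n1>>CC[c:2]1[n:6][n:4](C)[c:3](-c2ncco2)[cH:7]1` are C2-C7 and N4-C3, and nothing is drawn as breaking. As drawn, from left to right, this step is a 1,3-dipolar cycloaddition of a nitrile imine to an alkyne. On the left, C2 carries the ethyl group and N4 carries the methyl group. N6 sits between them with the positive charge, while N4 holds the negative one. On the alkyne, C3 carries the oxazole ring and C7 carries the hydrogen. On the right, C2 is joined to C7 and N4 to C3, so a five-membered ring closes from C2, N6, N4, C3 and C7. The bonds C2-N6, N6-N4 and C7-C3 stay in that ring, and their computed orders go down along the path.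

Anyone planning this reaction wants one number for how hard the step is. How high is the saddle point between the two ends? Which kind of energy is that number in, and how far does it move when the kind of energy is swapped? And where does the step end up?

Start with the plainest convention: unless the sentence names something else, read every energy as electronic energy at ωB97M-V/def2-TZVP on geometries from B3LYP-D3(BJ)/def2-SVP in the gas phase and every barrier as measured from the separated molecules. On that footing the saddle point comes out with a barrier of 4.6 kcal/mol above the separated molecules, in electronic energy at ωB97M-V/def2-TZVP//B3LYP-D3(BJ)/def2-SVP in the gas phase. Zero-point energy is the first thing to bring in, and with it the calculation reports a barrier of 5.3 kcal/mol above the separated molecules, in electronic energy with zero-point energy at ωB97M-V/def2-TZVP//B3LYP-D3(BJ)/def2-SVP in the gas phase. Enthalpy is next, with a barrier of 5.0 kcal/mol above the separated molecules, in enthalpy at ωB97M-V/def2-TZVP//B3LYP-D3(BJ)/def2-SVP in the gas phase.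

What a chemist plans around is the free energy. It is the gap between the saddle point and the starting molecules at a given temperature and standard state, and it is the number that goes into a rate. Its first version, the harmonic one, comes to a barrier of 17.5 kcal/mol above the separated molecules, in free energy (harmonic, 1 atm) at ωB97M-V/def2-TZVP//B3LYP-D3(BJ)/def2-SVP in the gas phase. Checked on the geometry method alone, the barrier, counted from the separated molecules, rises by 12.9 kcal/mol when free energy (harmonic, 1 atm) takes the place of electronic energy at B3LYP-D3(BJ)/def2-SVP in the gas phase. The low modes are a separate choice, and treating them after Grimme brings a barrier of 18.5 kcal/mol above the separated molecules, in free energy (low modes after Grimme, 1 atm) at ωB97M-V/def2-TZVP//B3LYP-D3(BJ)/def2-SVP in the gas phase. The standard state is one more choice. Switching it, the harmonic figure becomes a barrier of 15.6 kcal/mol above the separated molecules, in free energy (harmonic, 1 M) at ωB97M-V/def2-TZVP//B3LYP-D3(BJ)/def2-SVP in the gas phase. The low-mode figure at that same standard state is a barrier of 16.6 kcal/mol above the separated molecules, in free energy (low modes after Grimme, 1 M) at ωB97M-V/def2-TZVP//B3LYP-D3(BJ)/def2-SVP in the gas phase.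

All of these belong to one and the same saddle point. That leaves the other end of the path. The calculation finds a reaction energy of -113.6 kcal/mol between the minima at the two ends of the path, in electronic energy at ωB97M-V/def2-TZVP//B3LYP-D3(BJ)/def2-SVP in the gas phase. The step also shows a reaction energy of -111.1 kcal/mol between the minima at the two ends of the path, in electronic energy at B3LYP-D3(BJ)/def2-SVP in the gas phase.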